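The bonds to be made and broken are named by the atom labels of the reaction `CC1(O)[C:5](=[O:3])O[CH2:7][C:2]1(O)[OH:4]>>CC(O)([C:5]1([OH:3])O[CH2:7]1)[C:2](O)=[O:4]`. The steps of one class all share one pattern of changing bonds between the same elements; in this step a carbon-carbon bond forms, a hydrogen-oxygen bond forms, a carbon-carbon bond breaks, a hydrogen-oxygen bond breaks, a carbon-oxygen single bond becomes a double bond and a carbon-oxygen double bond becomes a single bond; the members are steps that start from one molecule, taken from two public data sets and computed anew. In the steps of one class the same bonds change and the same ones share an atom; the members have at most 10 non-hydrogen atoms.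

The reactant is a five-membered ring ester. Its ring runs from the carbonyl carbon C5 through the ring oxygen to the methylene carbon C7, on to C2, and through a carbon bearing a methyl group and a hydroxyl group back to C5. C5 carries the double-bonded oxygen O3. C2 carries two hydroxyl groups, and one of them is O4 with its hydrogen H4.

Two bonds form, C7-C5 and O3-H4, and two break, C2-C7 and O4-H4. The hydrogen H4 moves from O4 to O3, while the methylene carbon C7 moves from C2 to C5. C2-O4 rises to a double bond, and C5-O3 drops to a single bond. At the saddle point the reacting atoms H4, O3, C5, C7, C2 and O4 form a ring of six atoms.

Breaking C2-C7 opens the five-membered ring, and forming C7-C5 closes a three-membered one. That new ring, an epoxide in the product `CC(O)([C:2](=[O:4])O)[C:5]1([OH:3])[CH2:7]O1`, consists of C5, C7 and the former ester oxygen. C5 now bears the hydroxyl group made of O3 and the former H4, and C2 is the carbon of a carboxylic acid group, with O4 as its double-bonded oxygen.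

Electronic energies in the gas phase, barriers from the minimum at the reactant end of the path; both levels on geometries from B3LYP-D3(BJ)/def2-SVP. This step's barrier reads 74.1 kcal/mol at M06-2X/def2-TZVP and 76.0 kcal/mol at ωB97M-V/def2-TZVP, a move by +1.9 kcal/mol. Over 178 steps of the class, computed alike, that change has a median of +0.4 kcal/mol; its middle eight tenths run from -0.5 kcal/mol to +2.2 kcal/mol: this step lies inside that span. A small median move, +0.4 kcal/mol: the allowance is what to mind; for a next step computed alike expect the barrier at ωB97M-V/def2-TZVP within 1.8 kcal/mol of its barrier at M06-2X/def2-TZVP plus the class's median: eight of ten or more of the counted steps lay inside. This step's own two misses: 1.9 kcal/mol with nothing added, 1.5 kcal/mol with the median added (74.5 kcal/mol against 76.0 kcal/mol); the second is within the allowance. This step is itself among the 178 steps counted.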